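`O=[N+]([O-])c1cccc([C:3]([CH:7]=[C:6]=[O:2])=[O:10])c1.C[C:4]#[CH:5]>>C[c:4]1[c:6](=[O:2])[cH:7][c:3](-c2cccc([N+](=O)[O-])c2)[o:10][cH:5]1`

`C1CCC([C:3]([CH:7]=[C:6]=[O:2])=[O:10])C1.C[C:4]#[CH:5]>>C[c:4]1[c:6](=[O:2])[cH:7][c:3](C2CCCC2)[o:10][cH:5]1`

Each of the two reactions drawn here, read from left to right, is a [4+2] cycloaddition of an alpha-oxoketene with an alkyne to a 4H-pyran-4-one.

One group separates the two structures: the 3-nitrophenyl member has a 3-nitrophenyl ring on C3, and the cyclopentyl member has a cyclopentyl ring there. The rest of the drawing is shared. In each alpha-oxoketene, C3 carries the ketone oxygen O10 and is joined to the CH carbon C7, and C7 runs on into the ketene carbon C6 with its oxygen O2. The partner in both reactions is propyne: C5 is the alkyne end with the hydrogen, and C4 is the end with the methyl group. Two bonds form, O10-C5 and C6-C4, and no bond breaks. The four atoms O10, C3, C7 and C6 join C4 and C5 in a six-membered ring. Within that ring, O10-C3 drops to a single bond, C3-C7 rises to a double bond, C7-C6 drops to a single bond, and C5-C4 goes from triple to double. The changed group sits on C3, which forms no new bond and stands next to O10, one end of a new bond. In the 3-nitrophenyl ring, the nitro group stands meta to the bond to C3. The cyclopentyl group is a saturated five-membered ring joined to C3 through one carbon. Each product has O2 as the ring ketone on C6, the methyl group on C4, a hydrogen on C5 and the changed group on C3.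

The numbers compared are electronic energies in the gas phase; either member's barrier starts from the separated molecules; which barrier is the lower is said only for gaps over 1.0 kcal/mol; one set of geometries, from B3LYP-D3(BJ)/def2-SVP, serves both levels. At B3LYP/def2-SVP the barrier is 22.1 kcal/mol for the 3-nitrophenyl member and 23.7 kcal/mol for the cyclopentyl member; the gap is 1.6 kcal/mol, and the lower barrier is the 3-nitrophenyl member's. The barriers at B3LYP-D3(BJ)/def2-SVP are 16.2 kcal/mol for the 3-nitrophenyl member and 18.1 kcal/mol for the cyclopentyl member; between the two lies a gap of 1.9 kcal/mol, the 3-nitrophenyl member being the lower. From B3LYP/def2-SVP to B3LYP-D3(BJ)/def2-SVP the 3-nitrophenyl member's barrier moves by -5.9 kcal/mol and the cyclopentyl member's by -5.6 kcal/mol: the gap (the cyclopentyl member's barrier less the 3-nitrophenyl member's) goes from +1.6 kcal/mol to +1.9 kcal/mol and so moves by 0.3 kcal/mol. Among 299 counted pairs that 216 reactions of the class form, a gap moves by 0.3 kcal/mol in the median where a barrier moves by 5.7 kcal/mol (sizes alone), and by 0.6 kcal/mol or less in eight pairs of ten; counted over the 177 pairs whose gap is called at B3LYP/def2-SVP: the same order at B3LYP-D3(BJ)/def2-SVP in 172, the other order in none, too close to call in 5; the count holds this pair too. For a further pair of this class, the gap at B3LYP-D3(BJ)/def2-SVP is estimated as the gap at B3LYP/def2-SVP, plus or minus 0.6 kcal/mol in eight cases of ten; against a gap's 0.3 kcal/mol, a barrier's own median move is 5.7 kcal/mol: twice as much or more; these numbers leave aside how near either level comes to the truth. Here the gap moves by 0.3 kcal/mol and so lies within the 0.6 kcal/mol that eight of ten keep; the 3-nitrophenyl member has the lower barrier at B3LYP/def2-SVP and at B3LYP-D3(BJ)/def2-SVP alike: the order holds.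

How often such an estimate holds was counted on some computed cases of the class; for further cases it may hold less often.

B3LYP-D3(BJ)/def2-SVP puts the barriers too low: on the same geometries ωB97M-V/def2-TZVP gives 24.4 kcal/mol for the 3-nitrophenyl member and 25.8 kcal/mol for the cyclopentyl member.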